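Look at the step on the board with me: `[N-:8]=[N+:7]=[O:5].COC(=O)O[CH:6]=[C:1](C)C>>COC(=O)O[C@H:6]1[O:5][N:7]=[N:8][C:1]1(C)C`. The forecaster's first thought on seeing these structures was that the carbonate oxygen on C6 should donate into the double bond, and that C1 should become the nucleophilic end. As drawn, from left to right, this step is a 1,3-dipolar cycloaddition of nitrous oxide to an alkene. Partner A is `[N-:8]=[N+:7]=[O:5]`, which bears O5, N7 and N8, and partner B is `COC(=O)O[CH:6]=[C:1](C)C`, which bears C1 and C6. Two bonds form, O5-C6 and N8-C1, and the product carries a five-membered ring. C6-C1 drops to a single bond, and O5-N7 drops to a single bond as well.

What would you forecast from there? The forecaster reasoned that N8 would be the electrophilic end of partner A, and that O5 would be a poor nucleophile. It reasoned that N8 should reach toward C1 while O5 would approach C6. The forecaster thought that N8-C1 would carry the main charge-transfer interaction and should be well along at the transition state. The O5-C6 bond was expected to lag and to stay long.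

And the height of the climb? The forecaster argued that partner A was linear and strongly bound, so that bending it would cost energy. It concluded that the oxygen on C6 would leave that cost in the barrier. The forecaster judged that the step would release only a moderate amount of energy. With the forming bonds still fairly long, the transition state should sit near the middle of the path.

Now open the calculation. It locates a saddle point with a single imaginary frequency of 441i cm-1, and the path has a single stage. Start with the nitrogen-carbon bond. The optimised structure has N8-C1 measuring 2.01 Å at the transition state, and the path ends with N8-C1 measuring 1.49 Å at the product end of the path. The blind forecast of 2.05 Å for N8-C1 at the transition state is 0.04 Å longer than the calculated value and counts as a hit.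

Turn to the oxygen-carbon bond. Here you read O5-C6 measuring 2.12 Å, and the path ends with O5-C6 measuring 1.40 Å at the product end of the path. On the oxygen end, the blind forecast of 2.40 Å for O5-C6 at the transition state is 0.28 Å longer than the calculated value. What does the motion across the saddle look like? N8-C1 makes up 56% of the stretching of the two forming bonds in the imaginary mode, and O5-C6 makes up 44% of the stretching of the two forming bonds in the imaginary mode.

For the electronic picture that comes next, charges are IAO charges and bond orders are Wiberg bond orders in the IAO basis, at B3LYP-D3(BJ)/def2-SVP. How far have the bonds come? The saddle point has N8-C1 with a bond order of 0.43 at the transition state and O5-C6 with a bond order of 0.30. The same structure has O5-N7 with a bond order of 1.38, C6-C1 with a bond order of 1.39 and N8-N7 with a bond order of 2.07. Now put those orders on a scale. N8-C1 stands at 46% of its change in bond order, and O5-C6 stands at 31% of its change in bond order. The two forming bonds have made 38% of their change in bond order on average. The blind forecast that the transition state would be central does not hold: the transition state is early.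

Which way do the electrons go between the partners? Begin with the orbitals: the gap from the HOMO of partner B to the LUMO of partner A at B3LYP-D3(BJ)/def2-SVP, 5.9 eV, is smaller than the gap from the HOMO of partner A to the LUMO of partner B at B3LYP-D3(BJ)/def2-SVP, 9.6 eV. Then look at the charges: partner B has given up 0.21 e of charge at the transition state, and partner A has taken up 0.21 e of charge at the transition state.

Now we come to energies. The setting, unless another is named: enthalpy, ωB97M-V/def2-TZVP//B3LYP-D3(BJ)/def2-SVP, the gas phase, with a barrier measured from the complex of the two partners. What does it cost to bring each partner into its saddle-point shape? The electronic distortion energy of partner A at B3LYP-D3(BJ)/def2-SVP in the gas phase, 36.4 kcal/mol, is larger than that of partner B, 11.2 kcal/mol. Against that cost stands an electronic interaction energy of -23.5 kcal/mol between the two distorted partners at the transition state at B3LYP-D3(BJ)/def2-SVP in the gas phase. Across the whole step the calculation has a reaction energy that comes to -13.0 kcal/mol between the minima at the two ends of the path, in enthalpy at ωB97M-V/def2-TZVP//B3LYP-D3(BJ)/def2-SVP in the gas phase.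

So how high is the barrier? With the saddle point and the minima on both sides kept as optimised at B3LYP-D3(BJ)/def2-SVP, the barrier in enthalpy above the complex of the two partners in the gas phase comes to 28.6 kcal/mol at B3LYP-D3(BJ)/def2-SVP, 26.4 kcal/mol at B3LYP-D3(BJ)/6-31G(d), 30.0 kcal/mol at B3LYP-D3(BJ)/def2-TZVP, 32.2 kcal/mol at ωB97X-D/def2-SVP and 32.3 kcal/mol at ωB97M-V/def2-TZVP. The blind forecast of 25.0 kcal/mol for the barrier in enthalpy above the complex of the two partners at ωB97M-V/def2-TZVP//B3LYP-D3(BJ)/def2-SVP in the gas phase lies 7.3 kcal/mol under the calculated value.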